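`C/[C:9](N)=[C:6](/N)[C:7](=[O:5])[OH:8]`

Two bonds carry this step, and both involve the same oxygen: C9-O8 forms and C7-O8 breaks. In `C/[C:9](N)=[C:6](/N)[C:7](=[O:5])[OH:8]` the hydroxyl oxygen O8 sits on the carboxyl carbon C7, which also bears the carbonyl oxygen O5 and is joined to C6; C6 in turn is double-bonded to C9, the carbon that holds the methyl group and one of the amino groups. In `C[C@:9](N)([OH:8])[C:6](N)=[C:7]=[O:5]` the hydroxyl group stands on C9. C6-C9 drops to a single bond, and C7-C6 rises to a double bond, so that C7 ends up doubly bonded on both sides, to C6 and to O5. O8 keeps its hydrogen throughout.

What does the saddle point look like? O8 has to reach C9 while still attached to C7, so C7, C6, C9 and O8 make up a ring of four atoms at the saddle point; O5 stands outside that ring, and with it the bond C7-O5.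

All geometries, the saddle point's and those of the two minima, were optimised at B3LYP-D3(BJ)/def2-SVP. What has to be known next is how high the climb is, how the number depends on the level that is named beside it, and where the product lies relative to the reactant. Before any energy can be quoted its terms must be fixed: unless something else is named, an energy here is an electronic energy at B3LYP-D3(BJ)/def2-SVP in the gas phase, and a barrier is counted from the minimum at the reactant end of the path.

How high is the barrier, then, at each of the three levels? The computed result is that on the geometries optimised at B3LYP-D3(BJ)/def2-SVP, the saddle point's and those of the minima on both sides, the barrier in electronic energy above the minimum at the reactant end of the path in the gas phase comes to 57.0 kcal/mol at B3LYP-D3(BJ)/def2-SVP, 58.9 kcal/mol at M06-2X/def2-TZVP and 55.4 kcal/mol at ωB97M-V/def2-TZVP.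

Where does the product end of the path lie? At the geometry's own level the step has a reaction energy of 39.4 kcal/mol in electronic energy between the minima at the two ends of the path at B3LYP-D3(BJ)/def2-SVP in the gas phase. A single point on the same structures yields a reaction energy of 35.8 kcal/mol in electronic energy between the minima at the two ends of the path at M06-2X/def2-TZVP//B3LYP-D3(BJ)/def2-SVP in the gas phase. The third level returns a reaction energy of 35.3 kcal/mol in electronic energy between the minima at the two ends of the path at ωB97M-V/def2-TZVP//B3LYP-D3(BJ)/def2-SVP in the gas phase.

What remains to be asked is which way, and by how much, each of the other two levels shifts the barrier against the level of the geometry. For the one, in electronic energy in the gas phase, the change from B3LYP-D3(BJ)/def2-SVP to M06-2X/def2-TZVP//B3LYP-D3(BJ)/def2-SVP raises the barrier, counted from the minimum at the reactant end of the path, by 1.9 kcal/mol. For the other, in electronic energy in the gas phase, the change from B3LYP-D3(BJ)/def2-SVP to ωB97M-V/def2-TZVP//B3LYP-D3(BJ)/def2-SVP lowers the barrier, counted from the minimum at the reactant end of the path, by 1.6 kcal/mol.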